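Note to self, start from the drawing: `FC(F)(F)c1ccc([C:3]#[N+:5][CH2-:4])cc1.N#CC[N:1]=[CH2:8]>>N#CC[N:1]1[CH2:4][N:5]=[C:3](c2ccc(C(F)(F)F)cc2)[CH2:8]1`. On the left, C3 carries the benzene ring with its trifluoromethyl group in the para position, and its other neighbour is N5, which has a formal positive charge. C4 is a methylene end with a formal negative charge, joined to N5. In the second molecule, N1 bears the cyanomethyl group, with a methylene between the cyano group and N1. C8 is the methylene end of the double bond to N1 and carries no substituent. The step drawn here, read from left to right, is a 1,3-dipolar cycloaddition of a nitrile ylide to an imine. Two bonds form, C3-C8 and C4-N1, while C3-N5 drops from a triple to a double bond and C8-N1 drops to a single bond. The atoms C3, N5, C4, N1 and C8 make up the five-membered ring of the product.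

The saddle point and the minima on both sides were optimised at B3LYP-D3(BJ)/def2-SVP. Every other level here is a single point on those geometries. How high is this saddle point at the geometry's own level? What does each single point give for it? What becomes of the reaction energy from one level to the next? And how far does each barrier lie from the geometry's own value? What follows is electronic energy at B3LYP-D3(BJ)/def2-SVP in the gas phase, with each barrier counted from the complex of the two partners, wherever nothing else is named.

The two partners face a barrier that comes to 8.8 kcal/mol above the complex of the two partners, in electronic energy at B3LYP-D3(BJ)/def2-SVP in the gas phase. Now the single points on this saddle point, one by one. The first brings a barrier that comes to 7.1 kcal/mol above the complex of the two partners, in electronic energy at B3LYP/6-31G(d)//B3LYP-D3(BJ)/def2-SVP in the gas phase. The second returns a barrier that comes to 8.5 kcal/mol above the complex of the two partners, in electronic energy at B3LYP-D3(BJ)/def2-TZVP//B3LYP-D3(BJ)/def2-SVP in the gas phase. With the third, the step has a barrier that comes to 6.8 kcal/mol above the complex of the two partners, in electronic energy at PBE0-D3(BJ)/def2-SVP//B3LYP-D3(BJ)/def2-SVP in the gas phase. The fourth closes the set with a barrier that comes to 11.0 kcal/mol above the complex of the two partners, in electronic energy at ωB97X-D/def2-TZVP//B3LYP-D3(BJ)/def2-SVP in the gas phase.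

Now the other end of the path, in the same order of levels. The ring closure has a reaction energy that comes to -55.9 kcal/mol between the minima at the two ends of the path, in electronic energy at B3LYP-D3(BJ)/def2-SVP in the gas phase. The first single point brings a reaction energy that comes to -59.4 kcal/mol between the minima at the two ends of the path, in electronic energy at B3LYP/6-31G(d)//B3LYP-D3(BJ)/def2-SVP in the gas phase. Next comes a reaction energy that comes to -52.6 kcal/mol between the minima at the two ends of the path, in electronic energy at B3LYP-D3(BJ)/def2-TZVP//B3LYP-D3(BJ)/def2-SVP in the gas phase. The third entry for the ring closure is a reaction energy that comes to -67.0 kcal/mol between the minima at the two ends of the path, in electronic energy at PBE0-D3(BJ)/def2-SVP//B3LYP-D3(BJ)/def2-SVP in the gas phase. The fourth single point closes this set with a reaction energy that comes to -61.9 kcal/mol between the minima at the two ends of the path, in electronic energy at ωB97X-D/def2-TZVP//B3LYP-D3(BJ)/def2-SVP in the gas phase.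

Back to the saddle point, for the shifts against the geometry's own level. For the first single point, from B3LYP-D3(BJ)/def2-SVP to B3LYP/6-31G(d)//B3LYP-D3(BJ)/def2-SVP the barrier, counted from the complex of the two partners, falls by 1.7 kcal/mol; both barriers are in electronic energy in the gas phase. For the second, from B3LYP-D3(BJ)/def2-SVP to B3LYP-D3(BJ)/def2-TZVP//B3LYP-D3(BJ)/def2-SVP the barrier, counted from the complex of the two partners, moves by 0.3 kcal/mol: the two values count as about the same; both barriers are in electronic energy in the gas phase. For the third, from B3LYP-D3(BJ)/def2-SVP to PBE0-D3(BJ)/def2-SVP//B3LYP-D3(BJ)/def2-SVP the barrier, counted from the complex of the two partners, falls by 2.0 kcal/mol; both barriers are in electronic energy in the gas phase. And for the fourth, from B3LYP-D3(BJ)/def2-SVP to ωB97X-D/def2-TZVP//B3LYP-D3(BJ)/def2-SVP the barrier, counted from the complex of the two partners, rises by 2.2 kcal/mol; both barriers are in electronic energy in the gas phase.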